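Which bonds does the step `O=[S@@:9](c1ccc(F)cc1)[O:2][CH2:3][CH:5]=[CH2:8]>>O=[S@:9](c1ccc(F)cc1)([CH2:8][CH:5]=[CH2:3])=[O:2]` make and break, and how does this step stand within its class?

The step drawn here, read from left to right, is a [2,3] rearrangement of an allyl sulfinate to an allyl sulfone.

C8-S9 must be made and C3-O2 must be broken. The reactant is the allyl ester of a sulfinic acid. Its S9 carries a para-fluorophenyl group, a doubly bonded oxygen that bears no label, and the singly bonded O2, and it is drawn as a stereocentre. O2 links S9 to C3, a methylene carbon. C3 is joined to C5, a carbon with one hydrogen, and C5 carries a double bond to the methylene end C8. The product is an allyl aryl sulfone, in which S9 carries the para-fluorophenyl group, two doubly bonded oxygens and C8. O2 is now one of those two oxygens, and O2-S9 rises to a double bond. C8-C5 drops to a single bond, and C5-C3 rises to a double bond, which makes C3 the new methylene end of the allyl unit. At the transition state the reacting atoms S9, O2, C3, C5 and C8 form a ring of five atoms.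

All energies are electronic energies in the gas phase; one set of geometries, optimised at B3LYP-D3(BJ)/def2-SVP, serves both levels; by reaction energy is meant the difference between the reactant and the product, each at its lowest located minimum. From B3LYP-D3(BJ)/def2-SVP to B3LYP-D3(BJ)/def2-TZVP this step's reaction energy goes from 3.1 kcal/mol to -11.3 kcal/mol; that is a shift of -14.4 kcal/mol; so the reaction energy changes sign with the level. Among the 97 steps counted for this class, the shift has a median of -14.5 kcal/mol, eight of ten from -15.4 kcal/mol to -13.2 kcal/mol; this step, one of those counted, lies inside that span. For a further step of this class, its reaction energy at B3LYP-D3(BJ)/def2-SVP less 14.5 kcal/mol stands for the one at B3LYP-D3(BJ)/def2-TZVP; 1.3 kcal/mol is the margin (how far that span reaches from its median); what the margin covers is the shift's spread among the counted steps, not the error of either level. On this step: 3.1 kcal/mol less 14.5 kcal/mol gives -11.4 kcal/mol; at B3LYP-D3(BJ)/def2-TZVP the calculation gives -11.3 kcal/mol; the difference, 0.1 kcal/mol, is inside the margin.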